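Which groups sit on or next to the reacting atoms? The step is drawn as `C[C:5](C)=[N:1][CH:3](C)[C:7]#N>>C[C:5](C)=[N+:1]([C:7]#N)[CH-:3]C`.

The bonds that change in this step: a carbon-nitrogen bond forms and a carbon-carbon bond breaks; the members of its class, steps that start from one molecule, drawn from two public data sets and recomputed here, share this pattern. Membership goes by the changing bonds and by which of them share an atom, not by what else the molecule bears; the largest member has 10 non-hydrogen atoms.

What does the reactant carry at these atoms? C3 bears four substituents: one hydrogen, a methyl group, the cyano group through its carbon C7, and the nitrogen N1. N1 has two neighbours, C3 and C5, and its bond to C5 is drawn double. C5 carries two methyl groups and no hydrogen. The molecule is an open chain, with no ring anywhere in the drawing, and it bears no formal charge.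

Which bonds are touched? The bond C3-C7 breaks and a new bond N1-C7 forms. C3 and N1 are bonded to each other, so the cyano group passes across a single link, from a carbon to the nitrogen next to it. The step starts from one molecule and ends in one molecule, with the same atoms in both.

What is new in the product? N1 now has three neighbours, C3, C5 and C7, and carries a formal positive charge. C3 now bears a hydrogen, a methyl group and a formal negative charge. The two opposite charges stand on neighbouring atoms.

Electronic energies in the gas phase, barriers from the minimum at the reactant end of the path; both levels on geometries from B3LYP-D3(BJ)/def2-SVP.

Between M06-2X/def2-TZVP and ωB97M-V/def2-TZVP this step's barrier moves by +3.4 kcal/mol: from 77.3 kcal/mol to 80.7 kcal/mol. For that change the class's median is -0.6 kcal/mol over 297 steps computed alike; eight of ten lie between -1.4 kcal/mol and +2.3 kcal/mol; this step lies over the upper end of that span. The class moves by -0.6 kcal/mol in the median, by less than its allowance; on a single step the median may help or not; for a next step computed alike expect the barrier at ωB97M-V/def2-TZVP within 2.9 kcal/mol of its barrier at M06-2X/def2-TZVP plus the class's median: it held in eight of ten or more of these steps. If nothing is added, this step's barrier at M06-2X/def2-TZVP is 3.4 kcal/mol off the one at ωB97M-V/def2-TZVP; adding the median gives 76.7 kcal/mol and leaves 4.0 kcal/mol: outside the allowance; for this one step adding the median widens the miss. This step is itself among the 297 steps counted.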